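Which bonds have to be made and broken in `CC[N:5](/[CH:7]=[N:2]/C(F)(F)F)[C:3](C)=O>>CC/[N:5]=[CH:7]/[N:2](C(F)(F)F)[C:3](C)=O`? You make C3-N2 and you break C3-N5. The step drawn here, read from left to right, is a 1,3-shift of an acyl group between the two nitrogens of an amidine. What sits on the left? In the reactant, N5 is bonded to an ethyl group, to C7 and to C3. C3 is the carbonyl carbon of an acetyl group, with a methyl group and a doubly bonded oxygen. C7 bears one hydrogen and stands between the two nitrogens, and N2 carries a trifluoromethyl group beside its double bond to C7. And on the right? In the product, N2 has three neighbours: the trifluoromethyl carbon, C7 and C3. N5 has two, the methylene carbon of the ethyl group and C7. Which other bonds change as drawn? N5-C7 rises to a double bond, and C7-N2 drops to a single bond. Nothing was optimised in a solvent model: the gas-phase geometries are kept, and the energy in such a model is computed on them as they are; one level serves throughout, B3LYP-D3(BJ)/def2-SVP, and the energies are electronic; a barrier is counted from the reactant at its lowest located minimum. This step has a barrier of 41.9 kcal/mol in the gas phase and one of 42.5 kcal/mol in a conductor-like polarizable continuum model of acetonitrile, and the shift is +0.6 kcal/mol. Taking the 86 counted steps of the class together, a median shift of -2.1 kcal/mol is found, and a span of -3.8 kcal/mol to -0.8 kcal/mol for eight of ten; this step belongs to those counted and lies above that span. As for a further step of this class, take 2.1 kcal/mol off its barrier in the gas phase to estimate the one in the conductor-like model of acetonitrile; that estimate has a margin of 1.7 kcal/mol, the span's greatest distance from the median; the margin tells how well the one medium's barrier can stand in for the other's, nothing on the continuum model's accuracy; more than half of the median shift is margin here (1.7 kcal/mol of 2.1 kcal/mol): the direction carries to a further step, the size much less so. Carried out on this step, the rule gives 41.9 kcal/mol less 2.1 kcal/mol, that is 39.8 kcal/mol; in the conductor-like model of acetonitrile the calculation finds 42.5 kcal/mol, so that 2.7 kcal/mol lies between the two, outside the margin; had nothing been taken off, only 0.6 kcal/mol would lie between the two: this step is served better without the rule.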